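`C[N:3]([C:4](c1ccc([N+](=O)[O-])cc1)=[O:1])[SiH:2](C)C>>C/[N:3]=[C:4](\c1ccc([N+](=O)[O-])cc1)[O:1][SiH:2](C)C`

`C[N:3]([CH:4]=[O:1])[SiH:2](C)C>>C/[N:3]=[CH:4]/[O:1][SiH:2](C)C`

As drawn, from left to right, either reaction is a 1,3-shift of a silyl group from nitrogen to oxygen.

Both reactions share one reacting core: a carbonyl carbon, C4, is double-bonded to O1 and single-bonded to N3. N3 carries a methyl group and a dimethylsilyl group, whose silicon, Si2, bears two methyl groups and one hydrogen. Each reactant is an amide with silicon on its nitrogen. In both reactions the new bond Si2-O1 forms and Si2-N3 breaks, while C4-O1 drops to a single bond and N3-C4 rises to a double bond. The methyl groups and the hydrogen on silicon take no part in these bond changes. The one group that differs stands on C4. The 4-nitrophenyl member has a six-membered benzene ring there, joined to C4 through one ring carbon, with a nitro group on the ring carbon opposite that attachment. The hydrogen member has a hydrogen atom on C4. As drawn, C4 neither gains nor loses a bond, but it is the atom joined to both N3 and O1, so the varied group sits directly on a reacting atom and next to N3 and O1. Each product is a silyl imidate: N3 is double-bonded to C4 and still bears its methyl group, and O1 links C4 to Si2. The group on C4 of each product is that of its reactant.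

The zero of both barriers is the reactant at its lowest located minimum; two barriers that lie 1.0 kcal/mol or less apart count as too close to call; no structure is optimised anew in the solvent model: the geometries are the gas-phase ones; every barrier below is an electronic energy at B3LYP-D3(BJ)/def2-SVP.

In the gas phase one finds a barrier of 15.1 kcal/mol for the 4-nitrophenyl member and of 20.0 kcal/mol for the hydrogen member: the two lie 4.9 kcal/mol apart, and the 4-nitrophenyl member has the lower barrier.

For the 4-nitrophenyl member the barrier in a conductor-like polarizable continuum model of toluene is 15.6 kcal/mol, for the hydrogen member it is 19.9 kcal/mol, a gap of 4.3 kcal/mol with the 4-nitrophenyl member as the lower.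

Going from the gas phase to the conductor-like model of toluene, the barrier of the 4-nitrophenyl member moves by +0.5 kcal/mol, that of the hydrogen member by -0.1 kcal/mol; taken as the hydrogen member's barrier less the 4-nitrophenyl member's, the gap is +4.9 kcal/mol in the gas phase and +4.3 kcal/mol in the conductor-like model of toluene, a move of 0.6 kcal/mol.

For the 244 pairs counted in this class, which 171 reactions make up, the sizes of the moves have these medians: 0.4 kcal/mol for a barrier, 0.1 kcal/mol for a gap; for eight of ten gaps the move is 0.3 kcal/mol or less; 162 of the pairs have a gap that is called in the gas phase: in the conductor-like model of toluene the order is kept in 155 of these, turned round in none and too close to call in 7; the count takes in this pair too.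

With a further pair of the class in view, what the gap is in the gas phase serves as the estimate in the conductor-like model of toluene, and eight of ten stay within 0.3 kcal/mol of that; a single barrier is another matter: its median move, 0.4 kcal/mol, is at least twice the gap's, 0.1 kcal/mol; how true the continuum model is lies outside these numbers.

For this pair the gap's move is 0.6 kcal/mol: beyond the 0.3 kcal/mol that covers eight cases of ten; the order of the two holds, with the 4-nitrophenyl member the lower in the gas phase as in the conductor-like model of toluene.

How often such an estimate holds was counted on some computed cases of the class; for further cases it may hold less often.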